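The forecaster could see the two structures, the list of bonds that change, and what was being asked. It could see no energy, no length and no bond order of the calculation.

What do the structures show? The reactant `N[C:2]1=[C:8](O)C[C:5](=O)[NH:3]1` is a ring of five atoms. In it N3 joins the carbonyl carbon C5 to C2, C2 bears an amino group and is doubly bonded to C8, and C8 bears a hydroxyl group. A methylene group links C8 to C5. The product `[H]/[N:3]=[C:2](\N)[C:8]1(O)C[C:5]1=O` holds a ring of three carbons made of C8, the methylene carbon and C5, and the amidine carbon C2 now hangs outside it. To get there, C5-C8 forms and N3-C5 breaks. On the way N3-C2 rises to a double bond, while C8-C2 drops to a single bond. With labels the step is `N[C:2]1=[C:8](O)C[C:5](=O)[NH:3]1>>[H]/[N:3]=[C:2](\N)[C:8]1(O)C[C:5]1=O`.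

Which way would the energy run? The forecaster reasoned that the product gives up the amide conjugation and the delocalised enamine of the reactant. It thought that the small ketone ring would be costly and that the step should therefore be strongly endothermic.

Where would the saddle point then lie? The forecaster argued that so endothermic a step should have a late transition state. It expected C5-C8 to be largely made there yet still longer than in the finished ring. It expected N3-C5 to be stretched beyond an ordinary amide bond.

How high would the barrier be? The forecaster reasoned that the barrier should exceed the reaction energy. It thought that closing the small ring would add an intrinsic cost on top.

Now to the optimised saddle point, where the reacting atoms form a ring of four atoms, and the path runs in one stage.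

How long is the new bond there? The geometry has C5-C8 measuring 1.82 Å at the transition state, against C5-C8 measuring 1.50 Å at the product end of the path. On this distance, the blind forecast of 1.85 Å for C5-C8 at the transition state came out 0.03 Å too long, which counts as a hit.

How long is the bond that opens? The path starts with N3-C5 measuring 1.38 Å at the reactant end of the path, and the saddle point shows N3-C5 measuring 2.09 Å at the transition state. The forecast of 1.95 Å for N3-C5 came out 0.14 Å too short, which counts as a hit.

How far have the bonds come? A convention is needed here: bond orders are Wiberg bond orders in the IAO basis and charges are IAO charges, at B3LYP-D3(BJ)/def2-SVP. By that count C5-C8 has covered 55% of the way to its product bond order at the transition state, and N3-C5 has covered 73% of the way to its product bond order. The two bonds that only change their order show a bond order of 1.46 for N3-C2 and a bond order of 1.12 for C8-C2. Across the forming and the breaking bond, on average the two forming and breaking bonds stand at 64% of their change in bond order. As to the position of the saddle point, the blind forecast that the transition state would be late holds: the transition state is late.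

What happens to the charge on the nitrogen? The calculation has N3 with a charge of -0.33 e at the reactant end of the path and N3 with a charge of -0.55 e at the transition state.

What does the step cost? For what comes next, energies are given in electronic energy at ωB97M-V/def2-TZVP//B3LYP-D3(BJ)/def2-SVP in the gas phase, unless something else is named, and a barrier is counted from the minimum at the reactant end of the path. Between its two ends the path has a reaction energy in electronic energy between the minima at the two ends of the path at ωB97M-V/def2-TZVP//B3LYP-D3(BJ)/def2-SVP in the gas phase that comes to 40.5 kcal/mol. Two other functionals on the same geometries yield a 62.9 kcal/mol barrier in electronic energy above the minimum at the reactant end of the path at B3LYP-D3(BJ)/def2-SVP in the gas phase and a 64.0 kcal/mol barrier in electronic energy above the minimum at the reactant end of the path at M06-2X/def2-TZVP//B3LYP-D3(BJ)/def2-SVP in the gas phase. The reference value is a 63.5 kcal/mol barrier in electronic energy above the minimum at the reactant end of the path at ωB97M-V/def2-TZVP//B3LYP-D3(BJ)/def2-SVP in the gas phase. Against this number, the blind forecast of 50.0 kcal/mol for the barrier in electronic energy above the minimum at the reactant end of the path at ωB97M-V/def2-TZVP//B3LYP-D3(BJ)/def2-SVP in the gas phase came out 13.5 kcal/mol too low.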